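`CC(=O)[C:9]#[N+:2][N-:4]C.CCC[C:1]#[N:5]`

Five atoms make up the ring in which the bonds change: C9, N2 and N4 from one partner, C1 and N5 from the other. The step as drawn is `CC(=O)[C:9]#[N+:2][N-:4]C.CCC[C:1]#[N:5]>>CCC[c:1]1[n:4](C)[n:2][c:9](C(C)=O)[n:5]1`. The step drawn here, read from left to right, is a 1,3-dipolar cycloaddition of a nitrile imine to a nitrile.

One partner, `C[N-:4][N+:2]#[C:9]C(C)=O`, is an open chain of atoms. C9 carries the acetyl group and is drawn with a triple bond to N2, which bears a formal positive charge. N2 is bonded to N4, which bears a formal negative charge and the methyl group. The other partner, `CCC[C:1]#[N:5]`, has a propyl group on C1, and C1 is drawn with a triple bond to N5. In the product, `CCC[c:1]1[n:5][c:9](C(C)=O)[n:2][n:4]1C`, the five atoms stand in one ring, in the sequence C1, N4, N2, C9, N5, with the propyl group still on C1, the methyl group on N4 and the acetyl group on C9. Two bonds form, C9-N5 and N4-C1, and nothing in the drawing breaks. C9-N2 and N5-C1, drawn triple on the left, stand in the ring on the right. The drawing alone leaves open the height of the barrier, the place of the transition state and the sequence of the two new bonds.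

Unless something else is named, an energy here is an electronic energy at B3LYP-D3(BJ)/def2-SVP in the gas phase, and a barrier is counted from the complex of the two partners. The bond orders are of Wiberg's kind, in the IAO basis. The atoms to look at are C9 and N5, with N4 and C1 beside them: at 25% of the stretch of the path in which the bonds change the electronic energy at B3LYP-D3(BJ)/def2-SVP in the gas phase is 12.0 kcal/mol above the complex of the two partners, with C9-N5 at 2.09 Å (bond order 0.27), N4-C1 at 2.42 Å (0.15).

How high is the barrier on this path? In the calculation the step has a barrier of 12.0 kcal/mol in electronic energy above the complex of the two partners at B3LYP-D3(BJ)/def2-SVP in the gas phase. Beside it stands a barrier of 14.3 kcal/mol in electronic energy above the complex of the two partners at ωB97M-V/def2-TZVP//B3LYP-D3(BJ)/def2-SVP in the gas phase.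

Where does the transition state lie? The transition state lies at 26% of the stretch of the path in which the bonds change. Judged by how far the bond changes have come at the transition state, 17% on average (under 40% early, over 60% late), the transition state is early; the per cent of the stretch says where it lies on the way, which is another measure.

Do C9-N5 and N4-C1 change together or one after the other? Along the path C9-N5 changes before N4-C1. In the computed path, C9-N5 is half changed at 45% of the stretch of the path in which the bonds change, and N4-C1 is half changed at 68% of that stretch. Along the path the bonds change in one stage.

The same atoms, C9 and N5 with N4 and C1, come up once more: at 75% of the stretch of the path in which the bonds change the electronic energy at B3LYP-D3(BJ)/def2-SVP in the gas phase is 23.1 kcal/mol below the complex of the two partners, with C9-N5 at 1.42 Å (bond order 1.12), N4-C1 at 1.87 Å (0.74). At 75% of that stretch the path is not yet at its end: the energy there lies 48.1 kcal/mol above the minimum at the product end of the path. The calculation gives a reaction energy in electronic energy between the minima at the two ends of the path at B3LYP-D3(BJ)/def2-SVP in the gas phase that comes to -71.2 kcal/mol.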